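How high is the barrier for turning this amide about its central bond? Begin with the drawing. `s1[c:5]([n:4]c(-c2ccccc2)n1)[NH:2][C:3](=[O:6])[C@H]1N(CCCC1)C(=O)N1CCS(=O)(=O)CC1` A saturated ring bearing a sulfur with two oxygens joins through a urea carbonyl to the nitrogen of a piperidine ring, and the neighbouring ring carbon carries the amide carbonyl, C3 with O6. N2 holds H2 and C5, a carbon of a thiadiazole ring whose far side bears a phenyl group. No bond forms or breaks: this is a rotation around the carbon-nitrogen bond of an N-aryl amide. The moving part is C3-N2, the bond between that carbonyl carbon and N2. Both geometries and energies were taken from OrbMol v2, a neural network potential.

Given the structures, the kind of step and a remark on the starting form, and no number, the forecaster took the start for the ordinary amide arrangement, held by a contact between the ring sulfur and O6 and by H2 reaching back to the urea carbonyl oxygen. Turning about C3-N2 had to break the donation of the lone pair on N2 into the carbonyl, the forecaster reasoned, but the electron-hungry heteroaryl ring already drew on that pair, which argued for a barrier somewhat lower than in a simple alkyl amide. Losing the sulfur contact and the hydrogen bond on the way up added a little back. In the end state the forecaster saw the heteroaryl ring pushed against the substituted piperidine carbon, with strain, badly aligned dipoles and both contacts gone, and perhaps some twisting out of plane. At the transition state C3-N2 was thought to lose its partial double-bond character and stretch, while the nitrogen pyramidalised slightly. Continued conjugation with the heteroaryl ring, the forecaster judged, kept the bond from stretching further.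

Now the calculation. The measure is gas-phase electronic energy, from the starting form. The computation finds a barrier of 6.4 kcal/mol, alongside a barrier of 3.0 kcal/mol for the way back. A single starting conformer lies behind the barrier. Counted from the start, the final form is 3.4 kcal/mol higher. For the barrier the guess came to 18.0 kcal/mol, 11.6 kcal/mol too high. For the end minus the start the forecast was 7.0 kcal/mol, 3.6 kcal/mol too high. OrbMol v2 was fitted to ωB97M-V in def2-TZVPD.

Now follow the atoms around the axis. In the starting form C5 stands on the side of O6, and in the final form H2 does. The dihedral angle O6-C3-N2-H2 passes from about 170° in the starting form to 82° at the top of the barrier and to about 15° in the final form, and the dihedral angle O6-C3-N2-C5 runs from about -5° through -61° at the top of the barrier to about -130°. At the top of the barrier C5 and H2 straddle the carbonyl plane and lean toward O6. In the starting form C3-N2 is 1.39 Å, at the top of the barrier 1.46 Å, in the final form 1.41 Å. The guess of 1.44 Å for the axis at the saddle point ended up 0.02 Å too short. C3-O6 moves from 1.20 Å through 1.19 Å at the top of the barrier to 1.21 Å. The angle sum at N2 is 360° in the starting form, about 350° at the top of the barrier and 351° in the final form. A turn about N2-C5 comes with the motion, and the tilt about N2-C5, counted from flat, is about 25° in the starting form, about 30° at the top of the barrier and about 20° in the final form. Just one of the two paths over the top was computed.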